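The reaction `C[N:7]1[C:3](=[O:9])[C:2](=O)[C:4](OC(F)(F)F)=[C:8]1C(F)(F)F>>C/[N:7]=[C:8](\C(F)(F)F)[C:4](OC(F)(F)F)=[C:2]=O.[C-:3]#[O+:9]` starts from a ring that carries a methyl group on N7, a trifluoromethoxy group on C4, a trifluoromethyl group on C8 and carbonyl oxygens on C2 and C3. The step drawn here, read from left to right, is a loss of carbon monoxide from a pyrrole-2,3-dione to an imidoylketene. The reactant is a five-membered ring of N7, C3, C2, C4 and C8. In that ring, C3 is a carbonyl carbon bonded to N7 and C2, with O9 as its oxygen. C2 is a second carbonyl carbon, bonded to C3 and C4. C4 and C8 share the one carbon-carbon double bond of the ring, and C8 closes the ring to N7. The drawing marks two bonds that break, N7-C3 and C3-C2, and none that forms. Both broken bonds belong to C3, which leaves the ring with O9 as `[C-:3]#[O+:9]`, carbon monoxide, drawn with a negative formal charge on C3 and a positive one on O9. C3-O9 rises to a triple bond. The other product, `C/[N:7]=[C:8](\C(F)(F)F)[C:4](OC(F)(F)F)=[C:2]=O`, is an open chain. N7-C8 rises to a double bond. N7, bonded to three atoms in the reactant, is bonded to two in this product: its methyl carbon and C8. C4-C8 drops to a single bond. C2-C4 rises to a double bond, and C2 carries two double bonds in the product, one to C4 and one to its oxygen. Barriers are heights above the reactant at its lowest located minimum; the level is B3LYP-D3(BJ)/def2-SVP throughout, and the kind of energy is electronic; the structures are the gas-phase ones throughout, and a solvent model is laid on them in single-point calculations. This step's barrier stands at 49.3 kcal/mol in the gas phase and at 51.4 kcal/mol in a conductor-like polarizable continuum model of toluene, and the shift is +2.1 kcal/mol. Across the 245 steps counted in this class, the shift of the barrier has +2.8 kcal/mol as its median and +2.1 kcal/mol to +3.2 kcal/mol as the span of eight in ten; this step is one of the counted; it lies at the lower edge of that span. When a further step of the class is taken up, add 2.8 kcal/mol to the value in the gas phase, and the result estimates that step's barrier in the conductor-like model of toluene, in most cases within 0.7 kcal/mol (so far does the span reach from its median); such a margin leaves the continuum model's own error aside. For the step at hand, 49.3 kcal/mol plus 2.8 kcal/mol gives 52.1 kcal/mol, while the conductor-like model of toluene gives 51.4 kcal/mol; the two lie 0.7 kcal/mol apart, inside the margin; without the 2.8 kcal/mol of the rule the gap is 2.1 kcal/mol.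

How often such an estimate holds was counted on some computed cases of the class; for further cases it may hold less often.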